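The pyridine ring carries both reacting sites: `Cc1[nH]cnc1CSCCNc1nccc(OC[CH:4]=[CH2:8])[c:5]1>>Cc1[nH]cnc1CSCCNc1nccc2[c:5]1[C@H:4]([CH2:8])CO2`. C5 is a ring carbon with no hydrogen. On one side it has the carbon bearing the amino chain, and on the other the carbon bearing the allyl ether oxygen. From that oxygen a methylene group leads to C4, which is doubly bonded to the terminal C8. The thioether and imidazole tail sits at the far end of the amino chain.

Read left to right, the step is a five-membered ring closure by an aryl radical on an allyl group.

The new bond is C4-C5, and C8-C4 turns into a single bond.

The forecaster judged an aryl radical of this kind to be very reactive. It reasoned that the step would trade a weak alkene pi bond for a strong carbon-carbon bond. The step should therefore be strongly exothermic, with an early transition state and a long forming bond. The forecaster expected the main cost to lie in turning the allyl chain until the alkene could reach the radical orbital. The short tether should also spoil the angle of attack. That same tether should pull the forming bond in slightly.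

The optimised structures show C4-C5 at 2.25 Å at the transition state and C4-C5 at 1.52 Å at the product end. The blind forecast of 2.30 Å for C4-C5 at the transition state lay 0.05 Å too long. For the alkene bond, the calculation returns C8-C4 of length 1.32 Å at the reactant end, C8-C4 at 1.35 Å at the saddle point and C8-C4 at 1.49 Å at the product end of the path.

How high is the climb? The zero is the reactant-side minimum, with gas-phase electronic energy. The source of the energies and structures is OrbMol v2, which is a neural network potential. The closure has a 3.0 kcal/mol barrier. The blind guess of 6.0 kcal/mol for the barrier lay 3.0 kcal/mol too high. The energy balance of the step is a -31.2 kcal/mol reaction energy between the minima at either end. The path started from one initial conformer. The potential aims to copy ωB97M-V in def2-TZVPD.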